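`Cl/[CH:4]=[CH:9]/[CH:6]=[O:5].CO[C:3](C)=[CH2:8]`

The bonds to make are C4-C8 and O5-C3, in `Cl/[CH:4]=[CH:9]/[CH:6]=[O:5].CO[C:3](C)=[CH2:8]>>CO[C@:3]1(C)[O:5][CH:6]=[CH:9][C@H:4](Cl)[CH2:8]1`. In `[O:5]=[CH:6]/[CH:9]=[CH:4]/Cl`, C4 carries the chlorine and O5 is the carbonyl oxygen at the other end of the chain. In `[CH2:8]=[C:3](C)OC`, C8 is the methylene end and C3 carries the methoxy and methyl groups. As drawn, C4-C9, C6-O5 and C8-C3 each drop to a single bond, and C9-C6 rises to a double bond. As drawn, from left to right, this step is a hetero-Diels-Alder reaction of a heterodiene with an alkene. At the saddle point the reacting atoms form a ring of six atoms, and its shape is exo.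

That saddle point and the minima on both sides were optimised at B3LYP-D3(BJ)/def2-SVP, and every other level here is a single point on those structures. How high is the barrier at the level of the optimisation? How far does the number differ from level to level, and what does the reaction energy read at each one?

Unless something else is named, an energy here is an electronic energy at B3LYP-D3(BJ)/def2-SVP in the gas phase and a barrier is counted from the separated molecules. For these structures the calculation gives a 10.9 kcal/mol barrier above the separated molecules, in electronic energy at B3LYP-D3(BJ)/def2-SVP in the gas phase. The step as a whole comes out with a reaction energy that comes to -33.0 kcal/mol between the separate, relaxed molecules of the two sides, in electronic energy at B3LYP-D3(BJ)/def2-SVP in the gas phase.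

What does B3LYP/def2-SVP make of the same structures? This single point puts the step at a 19.1 kcal/mol barrier above the separated molecules, in electronic energy at B3LYP/def2-SVP//B3LYP-D3(BJ)/def2-SVP in the gas phase. Across the whole step it gives a reaction energy that comes to -25.0 kcal/mol between the separate, relaxed molecules of the two sides, in electronic energy at B3LYP/def2-SVP//B3LYP-D3(BJ)/def2-SVP in the gas phase. With B3LYP-D3(BJ)/def2-SVP as the reference, B3LYP/def2-SVP//B3LYP-D3(BJ)/def2-SVP gives a barrier, counted from the separated molecules, that is 8.2 kcal/mol higher, in electronic energy in the gas phase.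

Now the basis set changes, with B3LYP-D3(BJ)/6-31G(d). Here the saddle point carries a 10.7 kcal/mol barrier above the separated molecules, in electronic energy at B3LYP-D3(BJ)/6-31G(d)//B3LYP-D3(BJ)/def2-SVP in the gas phase. For the two sides the answer is a reaction energy that comes to -33.3 kcal/mol between the separate, relaxed molecules of the two sides, in electronic energy at B3LYP-D3(BJ)/6-31G(d)//B3LYP-D3(BJ)/def2-SVP in the gas phase. With B3LYP-D3(BJ)/def2-SVP as the reference, B3LYP-D3(BJ)/6-31G(d)//B3LYP-D3(BJ)/def2-SVP moves the barrier, counted from the separated molecules, by no more than 0.2 kcal/mol, in electronic energy in the gas phase: the two values count as about the same.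

The next basis set to try comes with B3LYP-D3(BJ)/def2-TZVP. Single points there show a 16.1 kcal/mol barrier above the separated molecules, in electronic energy at B3LYP-D3(BJ)/def2-TZVP//B3LYP-D3(BJ)/def2-SVP in the gas phase. The whole step carries a reaction energy that comes to -25.1 kcal/mol between the separate, relaxed molecules of the two sides, in electronic energy at B3LYP-D3(BJ)/def2-TZVP//B3LYP-D3(BJ)/def2-SVP in the gas phase. With B3LYP-D3(BJ)/def2-SVP as the reference, B3LYP-D3(BJ)/def2-TZVP//B3LYP-D3(BJ)/def2-SVP gives a barrier, counted from the separated molecules, that is 5.2 kcal/mol higher, in electronic energy in the gas phase.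

Two other names remain, M06-2X/def2-TZVP and PBE0-D3(BJ)/def2-TZVP, taken in that order. The former returns a 17.8 kcal/mol barrier above the separated molecules, in electronic energy at M06-2X/def2-TZVP//B3LYP-D3(BJ)/def2-SVP in the gas phase. Its figure for the whole step is a reaction energy that comes to -33.1 kcal/mol between the separate, relaxed molecules of the two sides, in electronic energy at M06-2X/def2-TZVP//B3LYP-D3(BJ)/def2-SVP in the gas phase. With B3LYP-D3(BJ)/def2-SVP as the reference, M06-2X/def2-TZVP//B3LYP-D3(BJ)/def2-SVP gives a barrier, counted from the separated molecules, that is 6.9 kcal/mol higher, in electronic energy in the gas phase. The latter returns a 14.0 kcal/mol barrier above the separated molecules, in electronic energy at PBE0-D3(BJ)/def2-TZVP//B3LYP-D3(BJ)/def2-SVP in the gas phase. Its figure for the whole step is a reaction energy that comes to -34.1 kcal/mol between the separate, relaxed molecules of the two sides, in electronic energy at PBE0-D3(BJ)/def2-TZVP//B3LYP-D3(BJ)/def2-SVP in the gas phase. With B3LYP-D3(BJ)/def2-SVP as the reference, PBE0-D3(BJ)/def2-TZVP//B3LYP-D3(BJ)/def2-SVP gives a barrier, counted from the separated molecules, that is 3.1 kcal/mol higher, in electronic energy in the gas phase. Endo and exo go by the alkene's methyl group here, and not by its ether group.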